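On seeing the two structures, the forecaster thought of a ring contraction. We put them on the board: the reactant `C=[C:7]1[C:1](C)=[C:8](N)C[NH:5]1` and the product `C=[C:7]=[C:1](C)[C:8]1(N)C[NH:5]1`. The reactant is a ring of five atoms, with N5 sitting between C7 and a methylene carbon that is in turn joined to C8. In the product N5 is no longer attached to C7; it is attached to C8, and a ring of three atoms remains. So N5-C7 breaks and N5-C8 forms. C7, C1 and C8 are a chain of three carbons, and the nitrogen moves from one end of that chain to the other.

Let us follow the reasoning of somebody who has only these drawings. The forecaster pictured a shift of nitrogen across the three-carbon unit that would have no comfortable orbital pathway. It reasoned that the passage should go through a highly distorted arrangement, and that the climb should therefore be costly. The forecaster argued that the reactant would give up the conjugation of its nitrogen lone pair with the exocyclic methylene. It thought that the three-membered ring and the cumulated double bonds of the product should be expensive, so the step was expected to cost energy overall. From that the forecaster inferred that the transition state should look like the product. N5-C7 was expected to be essentially gone there, and N5-C8 was expected to be close to made. The forecaster thought that the methyl group on C1 and the amino group on C8 would help a little with positive character, but that this help should leave the passage costly.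

Now we turn to the calculation, and we start with geometry. The reacting atoms N5, C7, C1 and C8 form a ring of four atoms at the saddle point. For reference, the ring bond that is given up starts as N5-C7 at 1.40 Å at the reactant end of the path. The optimised saddle point has N5-C7 at 2.50 Å at the transition state. On this distance, the forecast of 2.30 Å for N5-C7 came out 0.20 Å too short. The other side of the four-membered arrangement is the new contact, and we find N5-C8 at 2.21 Å. The forecast of 1.80 Å for N5-C8 came out 0.41 Å too short. In the finished aziridine the calculation has N5-C8 at 1.46 Å at the product end of the path.

How far have the two bonds come in electronic terms? A word on definitions: the bond orders are of Wiberg's kind, in the IAO basis and the charges are IAO charges, at B3LYP-D3(BJ)/def2-SVP. With that in hand, N5-C7 stands at 76% of its change in bond order at the transition state, while N5-C8 stands at 31% of its change in bond order. The carbon chain responds as well, showing C7-C1 with a bond order of 1.64 and C8-C1 with a bond order of 1.17. We can also look at the migrating nitrogen itself, which carries -0.35 e on N5 at the reactant end of the path and -0.57 e on N5 at the transition state. Averaging over the pair of bonds, on average the two forming and breaking bonds stand at 54% of their change in bond order. As for where the saddle point lies, the blind forecast that the transition state would be late does not hold: the saddle point is central.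

What remains is the height of the climb. The convention for the energies: barriers are counted from the minimum at the reactant end of the path; unless something else is named they are given in electronic energy, in the gas phase, at M06-2X/def2-TZVP//B3LYP-D3(BJ)/def2-SVP. The two ends of the path are separated by a reaction energy of 43.4 kcal/mol in electronic energy between the minima at the two ends of the path at M06-2X/def2-TZVP//B3LYP-D3(BJ)/def2-SVP in the gas phase. Across the three functionals, keeping the structures of the saddle point and of the minima on both sides as B3LYP-D3(BJ)/def2-SVP gave them, the barrier in electronic energy above the minimum at the reactant end of the path in the gas phase is 86.9 kcal/mol at B3LYP-D3(BJ)/def2-SVP, 89.9 kcal/mol at ωB97M-V/def2-TZVP and 91.2 kcal/mol at M06-2X/def2-TZVP. Regarding that height, the blind forecast of 52.0 kcal/mol for the barrier in electronic energy above the minimum at the reactant end of the path at M06-2X/def2-TZVP//B3LYP-D3(BJ)/def2-SVP in the gas phase came out 39.2 kcal/mol too low.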